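The furan `CO[c:2]1[cH:4][cH:8]o[cH:6]1` carries its methoxy group on C2, and C2 is bonded to C6, one of the two ring carbons beside the ring oxygen. The other such carbon, C8, bears a hydrogen and no group. Its partner is an aldehyde, drawn as `[O:5]=[CH:1]CC1OCCO1` for one member and as `[O:5]=[CH:1]CF` for the other, with C1 as the carbonyl carbon and O5 as the carbonyl oxygen. The reaction as drawn for the first of these is `CO[c:2]1[cH:4][cH:8]o[cH:6]1.C1COC(C[CH:1]=[O:5])O1>>CO[C:2]1=[CH:4][C@H:8]2O[C@@H:6]1[O:5][C@@H:1]2CC1OCCO1`. Two bonds form, C8-C1 and C6-O5, while C1-O5 drops to a single bond and C4-C2 rises to a double bond. In the product C6 is bonded to two oxygens, the ring oxygen and O5. The one change sits on the carbon attached to C1, next to an atom that gains a bond: that carbon holds a fluorine in the fluoro member and a 1,3-dioxolan-2-yl group in the other. The furan and its methoxy group are common to both.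

From these structures the forecaster reasoned that the fluorine would pull electron density strongly through the bonds. It reasoned that this pull would make C1 and O5 better acceptors toward C8. The forecaster judged that the oxygens of the dioxolane ring would be too far removed to do the same, and it expected that aldehyde to behave closer to an ordinary alkyl aldehyde. The forecaster reasoned that the fluoromethyl group would sit easily beside the forming ring, and that the chain bearing the dioxolane ring would have to rotate out of the way of the furan. The forecaster concluded that the fluoro member would have the lower barrier, and it guessed a definite size for the gap.

Unless something else is named, an energy here is an electronic energy at ωB97M-V/def2-TZVP on geometries from B3LYP-D3(BJ)/def2-SVP in the gas phase and a barrier is counted from the separated molecules. The blind forecast that the fluoro member would have the lower barrier holds: the barrier in electronic energy above the separated molecules at ωB97M-V/def2-TZVP//B3LYP-D3(BJ)/def2-SVP in the gas phase for the 1,3-dioxolan-2-yl member, 24.7 kcal/mol, is higher than that for the fluoro member, 20.9 kcal/mol. For the size of the difference, the blind forecast of 2.5 kcal/mol for the gap by which the fluoro member would lie below the other, both barriers taken in electronic energy above the separated molecules at ωB97M-V/def2-TZVP//B3LYP-D3(BJ)/def2-SVP in the gas phase, came out 1.3 kcal/mol too small, which counts as a hit. From one member to the other, the barrier in electronic energy above the separated molecules at ωB97M-V/def2-TZVP//B3LYP-D3(BJ)/def2-SVP in the gas phase of the 1,3-dioxolan-2-yl member lies 3.8 kcal/mol above that of the fluoro member.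

Each member's transition state is exo, with the reacting atoms in a ring of six atoms. The change stands beside C1. The bond to look at then is C8-C1, and subsequently C6-O5. By bond order is meant the Wiberg bond order in the IAO basis, at B3LYP-D3(BJ)/def2-SVP. At the transition state of the fluoro member, C6-O5 is less advanced than C8-C1, and at the transition state of the 1,3-dioxolan-2-yl member, C6-O5 is less advanced than C8-C1. Set side by side, the two members are about the same in the C8-C1 distance, the C6-O5 distance, the mean share of their change in bond order that the two forming bonds have made and the synchronicity, all at the transition state. Along the path, the transition state is central in both members.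

The step ends in `COC1=C[C@H]2O[C@@H]1O[C@@H]2CC1OCCO1` for one member and in `COC1=C[C@@H]2O[C@H]1O[C@H]2CF` for the other. At that end of the path, the reaction energy in electronic energy between the separate, relaxed molecules of the two sides at ωB97M-V/def2-TZVP//B3LYP-D3(BJ)/def2-SVP in the gas phase for the 1,3-dioxolan-2-yl member, -6.1 kcal/mol, is higher than that for the fluoro member, -7.5 kcal/mol. Beside these figures stands a second pair of barriers: the barrier in electronic energy above the separated molecules at B3LYP-D3(BJ)/def2-SVP in the gas phase for the 1,3-dioxolan-2-yl member, 22.8 kcal/mol, is higher than that for the fluoro member, 18.1 kcal/mol.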